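The forecaster thought at once of a ring closure in a single event, in which both ends of the three-atom unit would meet the alkene within one transition state. What is there to read off the drawings before any number is asked for? The whole change is `CC(C)[C:7]#[N+:1][O-:5].CO[C:4](C)=[CH2:8]>>CO[C@:4]1(C)[O:5][N:1]=[C:7](C(C)C)[CH2:8]1`. Here partner A is `CC(C)[C:7]#[N+:1][O-:5]`, which bears N1, O5 and C7, and partner B is `[CH2:8]=[C:4](C)OC`, which bears C4 and C8. C7 carries an isopropyl group. C4 carries a methyl and a methoxy group, and C8 is a methylene end. C7-C8 forms and O5-C4 forms, so a ring of five atoms is drawn in `CO[C@@]1(C)CC(C(C)C)=NO1`.

How did the reasoning go from there? The forecaster argued that the methoxy group would push electron density toward the methylene end. It reasoned that this end should then be the nucleophilic carbon of the alkene, and that the carbon of the other molecule should be its electrophilic counterpart. The carbon-carbon contact was expected to be the tighter of the two new contacts. The forecaster assumed that the groups around the quaternary carbon would keep the oxygen at a greater distance. On the height of the climb, the forecaster judged that additions of this kind should be easy, and that the alkoxy alkene should make this one easier still by closing the frontier gap. It thought that the size of the substituents would take back part of that help. Finally, the forecaster reasoned that a large release of energy should go with the making of two single bonds and a ring, and that the transition state should therefore come early, with long forming bonds.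

What has to be known to test this? The geometry of the saddle point comes before anything else. For the carbon-carbon contact the optimised structure has a C7-C8 distance of 2.20 Å at the transition state, against a C7-C8 distance of 1.51 Å at the product end of the path. On that distance, the blind forecast of 2.15 Å for C7-C8 at the transition state is 0.05 Å shorter than the calculated value and counts as a hit. Next, the contact of the oxygen with the quaternary carbon: the same structure has an O5-C4 distance of 2.59 Å, and the closed ring has an O5-C4 distance of 1.44 Å at the product end of the path. The blind forecast of 2.55 Å for O5-C4 at the transition state is 0.04 Å shorter than the calculated value and counts as a hit.

A distance alone does not say how much bonding is present, and a measure of bonding needs a definition: by bond order is meant the Wiberg bond order in the IAO basis, by charge the IAO charge, at B3LYP-D3(BJ)/def2-SVP. In the calculation, C7-C8 has made 29% of its change in bond order at the transition state, and O5-C4 has made 15% of its change in bond order. Counting both, on average the two forming bonds stand at 22% of their change in bond order. How does the course of the path look as a whole? Along the path the bonds change in one stage, and along the path C7-C8 changes before O5-C4. As to where the saddle point lies, the blind forecast that the transition state would be early holds: the transition state is early.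

Which way does charge move between the two molecules? The orbital energies say that the gap from the HOMO of partner A to the LUMO of partner B at B3LYP-D3(BJ)/def2-SVP, 7.6 eV, is larger than the gap from the HOMO of partner B to the LUMO of partner A at B3LYP-D3(BJ)/def2-SVP, 6.6 eV. At the saddle point partner B has given up 0.11 e of charge at the transition state.

Only the energies are left, and an energy means nothing until its convention is fixed: unless something else is named, an energy here is an electronic energy at ωB97M-V/def2-TZVP on geometries from B3LYP-D3(BJ)/def2-SVP in the gas phase, and a barrier is counted from the separated molecules. What does each molecule pay to reach its shape at the saddle point? The decomposition finds that the electronic distortion energy of partner B at B3LYP-D3(BJ)/def2-SVP in the gas phase, 8.5 kcal/mol, is smaller than that of partner A, 16.6 kcal/mol. Against these costs stands an electronic interaction energy of -15.6 kcal/mol between the two distorted partners at the transition state at B3LYP-D3(BJ)/def2-SVP in the gas phase. What lies at the far side of the path? The product side shows a reaction energy of -51.7 kcal/mol in electronic energy between the separate, relaxed molecules of the two sides at ωB97M-V/def2-TZVP//B3LYP-D3(BJ)/def2-SVP in the gas phase. How high is the climb itself? On the geometry level alone one obtains a barrier of 9.6 kcal/mol in electronic energy above the separated molecules at B3LYP-D3(BJ)/def2-SVP in the gas phase. The single-point energies yield a barrier of 15.2 kcal/mol in electronic energy above the separated molecules at ωB97M-V/def2-TZVP//B3LYP-D3(BJ)/def2-SVP in the gas phase. For this last quantity, the blind forecast of 11.0 kcal/mol for the barrier in electronic energy above the separated molecules at ωB97M-V/def2-TZVP//B3LYP-D3(BJ)/def2-SVP in the gas phase lies 4.2 kcal/mol under the calculated value.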